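What happens to the bonds in the step `COc1ccc([C:3]#[CH:8])cc1.C[S:5][OH:6]>>COc1ccc(/[CH:3]=[CH:8]/[S@:5](C)=[O:6])cc1`, and how high is its barrier? C3 is the alkyne carbon that carries the benzene ring, whose methoxy group stands para to it, and C8 is the terminal alkyne carbon with its own hydrogen. S5 carries a methyl group and O6, and O6 carries H6. Partner A is `[CH:8]#[C:3]c1ccc(OC)cc1`, which bears C3 and C8, and partner B is `C[S:5][OH:6]`, which bears S5, O6 and H6. Comparing the two sides of the drawing, H6 leaves O6 and ends on C3, while S5 becomes attached to C8 and keeps its methyl group and O6. Two bonds form, C3-H6 and C8-S5, and one breaks, O6-H6.

The step drawn here, read from left to right, is a syn addition of a sulfenic acid to an alkyne over five centres, giving the vinyl sulfoxide.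

Several questions remain open. How long are these three bonds at the transition state, and how far has each come? Which partner gives electrons? What does it cost to bend each partner into shape, and how high is the barrier?

Start with the geometry of the saddle point. The optimised transition state has 1.48 Å for C3-H6 and 2.33 Å for C8-S5 and 1.15 Å for O6-H6 at the transition state. For scale, the O6-H6 bond enters the step with an O6-H6 distance of 0.98 Å at the reactant end of the path. The two new bonds end with a C3-H6 distance of 1.10 Å at the product end of the path and a C8-S5 distance of 1.81 Å.

For the extent of each change, by bond order is meant the Wiberg bond order in the IAO basis, by charge the IAO charge, at B3LYP-D3(BJ)/def2-SVP. The reacting bonds appear as C3-H6 with a bond order of 0.33 at the transition state, C8-S5 with a bond order of 0.41 and O6-H6 with a bond order of 0.54. The bond between the alkyne carbons remains as C3-C8 with a bond order of 2.28. Scaled against the whole path, C3-H6 stands at 35% of its change in bond order. O6-H6 stands at 36% of its change in bond order. For the hydrogen in transit, O6-H6 and C3-H6 are about equally far along at the transition state, and along the path O6-H6 and C3-H6 change together. For the carbon-sulfur bond, C8-S5 stands at 47% of its change in bond order at the transition state. On average the three forming and breaking bonds stand at 39% of their change in bond order, and this is an early transition state. The path runs in one stage.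

Now the electrons. Partner B has given up 0.18 e of charge at the transition state, and partner A has taken up 0.18 e of charge at the transition state. In the frontier orbitals, the gap from the HOMO of partner A to the LUMO of partner B at B3LYP-D3(BJ)/def2-SVP, 5.9 eV, is larger than the gap from the HOMO of partner B to the LUMO of partner A at B3LYP-D3(BJ)/def2-SVP, 5.4 eV.

The energy comes last. Barriers are counted from the complex of the two partners; unless something else is named they are given in free energy (harmonic, 1 atm), in the gas phase, at ωB97M-V/def2-TZVP//B3LYP-D3(BJ)/def2-SVP. Bending the partners into their transition-state shapes has its price: the electronic distortion energy of partner A at B3LYP-D3(BJ)/def2-SVP in the gas phase, 19.0 kcal/mol, is larger than that of partner B, 17.3 kcal/mol. Set against this distortion stands an electronic interaction energy of -26.7 kcal/mol between the two distorted partners at the transition state at B3LYP-D3(BJ)/def2-SVP in the gas phase. The height of the step comes out as a barrier of 20.6 kcal/mol in free energy (harmonic, 1 atm) above the complex of the two partners at ωB97M-V/def2-TZVP//B3LYP-D3(BJ)/def2-SVP in the gas phase. The step ends with a reaction energy of -21.0 kcal/mol in free energy (harmonic, 1 atm) between the minima at the two ends of the path at ωB97M-V/def2-TZVP//B3LYP-D3(BJ)/def2-SVP in the gas phase.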